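I start at the reactant end of the path, with the two partners as drawn. The step is this: `O=C1CC[N+:3](=[CH2:6])[N-:8]1.C/[CH:9]=[CH:7]/CO>>C[C@@H:9]1[CH2:6][N:3]2CCC(=O)[N:8]2[C@H:7]1CO`. I read it atom by atom and commit to each line as I go.

As drawn, from left to right, this step is a 1,3-dipolar cycloaddition of an azomethine imine to an alkene.

The left partner is a ring of five atoms. It holds a carbonyl group, two methylene groups and the nitrogens N3 and N8. N3 carries the positive charge and a double bond out of the ring to the methylene carbon C6. N8 carries the negative charge and is bonded to N3 and to the carbonyl carbon. The right partner is an open chain with a double bond between C9 and C7. C9 carries a methyl group. C7 carries a hydroxymethyl group.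

Now I match the ends. In the product C6 is joined to C9, and N8 is joined to C7. So two bonds form: C6-C9 and N8-C7. C6-N3 drops to a single bond. C9-C7 drops to a single bond too. The loop N3, C6, C9, C7, N8 is closed, and the formal charges on N3 and N8 are gone. The product is drawn with two rings of five atoms that share a nitrogen-nitrogen bond. No hydrogen moves and nothing leaves: every atom of both partners stays in the product. That settles the drawing.

Now I fix my terms. Here the level is B3LYP-D3(BJ)/def2-SVP in the gas phase, energies are told in electronic energy and a barrier is measured from the complex of the two partners, save where something else is named. Also, by bond order is meant the Wiberg bond order in the IAO basis.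

I take the open points one at a time. Where does the transition state lie? The transition state is reached at 39% of the stretch of the path in which the bonds change. Its shape is exo, with the methyl group as the reference group. The atoms I watch there are C6, C9, N8 and C7. At 39% of the stretch of the path in which the bonds change, the electronic energy at B3LYP-D3(BJ)/def2-SVP in the gas phase is 15.4 kcal/mol above the complex of the two partners, with C6-C9 at 2.12 Å (bond order 0.41), N8-C7 at 2.39 Å (0.24).

How high is the barrier? The calculation gives a barrier of 15.4 kcal/mol in electronic energy above the complex of the two partners at B3LYP-D3(BJ)/def2-SVP in the gas phase. Beside it stands a barrier of 19.1 kcal/mol in electronic energy above the complex of the two partners at ωB97M-V/def2-TZVP//B3LYP-D3(BJ)/def2-SVP in the gas phase.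

Is this transition state early or late? At the transition state the two forming bonds stand, on average, at 33% of their change in bond order; under 40% counts as early and over 60% as late, so it is early; the per cent of the stretch measures something else, the place on the way.

I write down the shape of the profile next. The path has a single stage.

On the way down I look at C6-C9 and N8-C7 again. At 76% of the stretch of the path in which the bonds change, the electronic energy at B3LYP-D3(BJ)/def2-SVP in the gas phase is 4.4 kcal/mol below the complex of the two partners, with C6-C9 at 1.60 Å (bond order 0.91), N8-C7 at 1.97 Å (0.65). At 76% of that stretch the path is not yet at its end: the energy there lies 33.0 kcal/mol above the minimum at the product end of the path. I note a -37.4 kcal/mol reaction energy in electronic energy between the minima at the two ends of the path at B3LYP-D3(BJ)/def2-SVP in the gas phase.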